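Student: Looking only at `C=COCC#CNC(C)=O`, how can I tell what this rearrangement does and where its highest point lies?

Start with what is drawn. In `CC(=O)N[C:2]#[C:1][CH2:5][O:9][CH:7]=[CH2:8]` the alkyne carbon C2 carries the nitrogen of an acetylamino group. Its partner C1 is joined to the methylene carbon C5. That carbon is bonded to the ether oxygen O9, and O9 carries a vinyl group made of C7 and the terminal methylene C8. The product is `CC(=O)N[C:2]([CH2:8][CH:7]=[O:9])=[C:1]=[CH2:5]`. Comparing the two drawings gives the bookkeeping. C8-C2 forms. O9-C5 breaks. C7-O9 rises to a double bond, which gives the aldehyde. C5-C1 rises to a double bond too. C8-C7 drops to a single bond. C1-C2, drawn as a triple bond, ends as a double bond of the allene. At the transition state the reacting atoms form a ring of six atoms.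

What would one expect from that alone? The forecaster reasoned that a cyclic shift of this kind should pass through a single saddle point with no intermediate. The forecaster thought that the nitrogen lone pair pushes density through the triple bond, so that C2 would take on positive character. It reasoned that C8 would be the nucleophilic end of the vinyl ether. On that pairing the forecaster expected C8-C2 to change before O9-C5. For the height, the forecaster argued that a linear alkyne should resist the cyclic arrangement, but that the nitrogen substituent should reduce the cost. The forecaster judged that the product would lie below the reactant, so that the saddle point should sit roughly midway.

Now walk along the computed path. Two conventions are needed: energies are given in electronic energy at B3LYP-D3(BJ)/def2-SVP in the gas phase, unless something else is named, and a barrier is counted from the minimum at the reactant end of the path; and by bond order is meant the Wiberg bond order in the IAO basis, by charge the IAO charge. Look at the two ends of the chain where the stretch opens, namely the gap across the ring and the ether link: at 4% of the stretch of the path in which the bonds change the electronic energy at B3LYP-D3(BJ)/def2-SVP in the gas phase is 16.5 kcal/mol above the minimum at the reactant end of the path, with C8-C2 at 2.55 Å (bond order 0.06), O9-C5 at 1.47 Å (0.87).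

The next thing to watch is the top of the profile and the same two distances there. In the calculation, the transition state lies at 40% of the stretch of the path in which the bonds change. At that place, at 40% of the stretch of the path in which the bonds change the electronic energy at B3LYP-D3(BJ)/def2-SVP in the gas phase is 27.6 kcal/mol above the minimum at the reactant end of the path, with C8-C2 at 2.16 Å (bond order 0.35), O9-C5 at 1.80 Å (0.51).

How high is the climb, then? The path's own top corresponds to a 27.6 kcal/mol barrier in electronic energy above the minimum at the reactant end of the path at B3LYP-D3(BJ)/def2-SVP in the gas phase. A single-point energy on the same geometries yields a 31.8 kcal/mol barrier in electronic energy above the minimum at the reactant end of the path at ωB97M-V/def2-TZVP//B3LYP-D3(BJ)/def2-SVP in the gas phase. Set against the estimate made from the structures, the blind forecast of 24.0 kcal/mol for the barrier in electronic energy above the minimum at the reactant end of the path at B3LYP-D3(BJ)/def2-SVP in the gas phase came out 3.6 kcal/mol too low.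

Where along each bond's own change does the midpoint fall? For the carbon-carbon bond, C8-C2 is half changed at 50% of the stretch of the path in which the bonds change. For the carbon-oxygen bond, O9-C5 is half changed at 42% of that stretch. Concerning the sequence, the blind forecast that C8-C2 would change before O9-C5 along the path has the numbers leaning against it: they put O9-C5 ahead, though not by enough on every measure for a firm call.

On the place of the saddle point, the forecast that the transition state would be central holds: judged by how far the bond changes have come, the transition state is central. The forecast that the path would run in one stage holds: the path runs in one stage.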